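`COC(=O)CC[C:4](=[O:9])[CH2:8][SiH3:2]>>COC(=O)CC[C:4]([O:9][SiH3:2])=[CH2:8]`

`c1coc(C[C:4](=[O:9])[CH2:8][SiH3:2])c1>>c1coc(C[C:4]([O:9][SiH3:2])=[CH2:8])c1`

Taken from left to right as drawn, the one reaction is a 1,3-shift of a silyl group from carbon to oxygen and so is the other.

One group is swapped and that's the whole change: a (methoxycarbonyl)methyl group in the (methoxycarbonyl)methyl member, a 2-furyl group in the 2-furyl member. The first is a methylene carrying the ester group; the second is a five-membered ring with one oxygen, attached through the ring carbon next to that oxygen.

Left-hand side, in both members: a ketone, with C4 double-bonded to O9. C8 is a methylene on C4, and it carries the silyl group through Si2. Right-hand side, in both members: a terminal methylene at C8, and the silyl group is on O9, which is attached to C4.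

Bond changes, read from the two sides: Si2-O9 forms, and Si2-C8 breaks. C8-C4 rises to a double bond, and C4-O9 drops to a single bond.

Where the swapped group sits: further off, on neither C4, C8, O9 nor Si2. It is attached to the methylene carbon bonded to C4, and that one carbon stands between the group and C4 on the left-hand side and on the right-hand side alike.

Reactants and products keep the structures optimised at B3LYP-D3(BJ)/def2-SVP, where their harmonic frequencies are computed as well; only the kind of energy changes; level and medium stay B3LYP-D3(BJ)/def2-SVP and the gas phase; both reaction energies are defined alike: the difference between the reactant and the product, each at its lowest located minimum, with the left-hand side subtracted; two reaction energies within 1.0 kcal/mol of each other are too close to call; otherwise the more negative one is named as the lower; free energy is meant at 298.15 K, with each molecule as an ideal gas at 1 atm.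

The reaction energies in electronic energy are -3.9 kcal/mol (the (methoxycarbonyl)methyl member) and -3.6 kcal/mol (the 2-furyl member), 0.3 kcal/mol from each other: no lower member is named.

The (methoxycarbonyl)methyl member's reaction energy in free energy amounts to -2.6 kcal/mol, the 2-furyl member's to -3.7 kcal/mol: the 2-furyl member is lower in reaction energy by 1.1 kcal/mol.

Subtracting the (methoxycarbonyl)methyl member's reaction energy from the 2-furyl member's gives the energy of a formal exchange: the 2-furyl member's reaction forwards, the (methoxycarbonyl)methyl member's backwards.

From electronic energy to free energy, +1.3 kcal/mol is the shift of the (methoxycarbonyl)methyl member's reaction energy and -0.1 kcal/mol that of the 2-furyl member's; with its sign, the difference is +0.3 kcal/mol before and -1.1 kcal/mol after the change, 1.4 kcal/mol apart.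

Within the class (196 counted pairs from 185 reactions), this change of the kind of energy shifts a reaction energy by 0.5 kcal/mol and the difference within a pair by 0.6 kcal/mol, median sizes; in eight pairs out of ten the difference changes by at most 1.2 kcal/mol; ranking is possible in electronic energy for 145 pairs: in free energy the ranking comes out the same in 136, opposite in none, too close to call in 9; this pair was itself counted.

For a pair of the class that was not counted, carry the difference in electronic energy over unchanged; eight times out of ten the difference in free energy lies within 1.2 kcal/mol of that; in 136 of the 145 ranked pairs the lower member stays the same; here the difference is no steadier than a single reaction energy, whose median shift is 0.5 kcal/mol against 0.6 kcal/mol; the accuracy of the harmonic treatment is not what these counts test.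

The rule, applied to this pair, misses by 1.4 kcal/mol, outside the 1.2 kcal/mol allowed; and a ranking is possible in free energy (the 2-furyl member lower) but not in electronic energy.

How often such an estimate holds was counted on some computed cases of the class; for further cases it may hold less often.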